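My first thought would be that the forecaster expected an ene-like hand-over here. I lay out what is drawn before I go on. One reactant is `[H]/[N:9]=[CH:7]/N`. The other is `C[C:2]1([NH2:1])C[CH2:4]1`, a three-membered ring with a methyl group and an amino group on C2. The product is `[H]/[N:1]=[C:2](\C)C[CH2:4][CH:7](N)[NH2:9]`, an open chain.

I read off the changes. C7-C4 forms. N9-H1 forms. C4-C2 breaks. N1-H1 breaks. In the drawings C2-N1 rises to a double bond and C7-N9 drops to a single bond. The reacting atoms form a ring of six atoms at the transition state.

Now the forecaster's reasoning on the barrier. The forecaster reasoned that a carbon-carbon single bond would have to break with scant polar help. It thought C7 should be a poor electrophile, because the neighbouring amino group would donate into it. The forecaster argued that the lone pair on N1 would help to push C4 out, and that N9 should take up the proton readily. It reasoned that attraction between the partners should take something off the figure. On balance the forecaster expected a high barrier.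

Next the hydrogen. The forecaster thought that H1 should turn acidic once C4-C2 stretches, and that N9 would be basic enough to pull on it. It reasoned that protonating the amidine would activate C7 for attack, so it expected H1 to sit closer to N9 than to N1. The forecaster pictured a roughly shared hydrogen beside a partly broken ring bond, so it expected a central transition state.

That is the forecast. I turn to the calculation.

The energies are electronic energies at B3LYP-D3/TZVP in the gas phase, each side as the set optimised it, each molecule on its own: the energies and the saddle point come from the RGD1 data set, which assigned the saddle point to this reaction with a trained classifier and reports no path followed from it at a DFT level. Ours are the bond orders (Wiberg, IAO basis) and the IAO charges, at B3LYP-D3(BJ)/def2-SVP on the set's geometries.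

I begin with the hydrogen. On the acceptor side the optimised saddle point has an N9-H1 distance of 1.55 Å at the transition state. For this contact, the forecast of 1.25 Å for N9-H1 is 0.30 Å shorter than the calculated value. On the donor side I find an N1-H1 distance of 1.13 Å. The forecast of 1.35 Å for N1-H1 is 0.22 Å longer than the calculated value.

Then the two carbon contacts. The saddle point shows a C7-C4 distance of 2.34 Å and a C4-C2 distance of 2.41 Å.

How far has each bond come? On the two breaking bonds: C4-C2 has made 85% of its change in bond order, and N1-H1 has made 33% of its change in bond order. Among the forming ones, C7-C4 has made 35% of its change in bond order, and N9-H1 has made 30% of its change in bond order. I note one comparison: at the transition state, C4-C2 is further along than C7-C4. Over all four, the four forming and breaking bonds have made 46% of their change in bond order on average at the transition state. As to the look of the saddle point, the blind forecast that the transition state would be central holds: this is a central transition state.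

The two bonds that only change order come next. I read a bond order of 1.62 for C2-N1 at the transition state and a bond order of 1.47 for C7-N9.

Last, the energies. The step comes with a reaction energy of -23.3 kcal/mol. The way back has a 64.8 kcal/mol reverse barrier above the product. In the forward direction the calculation gives a 41.4 kcal/mol barrier above the separate reactants. Against that figure, the blind forecast of 45.0 kcal/mol for the barrier lies 3.6 kcal/mol over the calculated value. A second calculation, at the more reliable ωB97M-V/def2-TZVP//B3LYP-D3(BJ)/def2-SVP and with each molecule at its lowest located minimum, gives this step a forward barrier of 51.0 kcal/mol.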